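`CC/[CH:4]=[CH:5]/[CH2:8][S@@:6](C)=[O:9]`

Trust nothing until the ring is counted: C4, C5, C8, S6 and O9, five atoms, are the ring in which the bonds of this step change. The reaction as drawn runs `CC/[CH:4]=[CH:5]/[CH2:8][S@@:6](C)=[O:9]>>CC[C@@H:4]([CH:5]=[CH2:8])[O:9][S:6]C`. As drawn, from left to right, this step is a [2,3]-sigmatropic rearrangement of an allylic sulfoxide or selenoxide (the Mislow-Evans type).

Follow the ring round: C4 to C5, C5 to C8, C8 to S6, S6 to O9, and O9 back to C4. Each side of the drawing has four of those five links, and a different one is missing: O9 to C4 on the left, C8 to S6 on the right.

Check the left side atom by atom. S6 carries a methyl group, the oxygen O9 on a double bond, and the methylene carbon C8. C8 is joined to C5, C5 stands in a double bond to C4, and C4 bears the ethyl group. Now the right side. O9 sits between C4 and S6, and S6 has two neighbours, the methyl carbon and O9. C4 carries the ethyl group, a hydrogen, O9 and a vinyl group made of C5 and C8. S6 is drawn with a defined configuration on the left, C4 on the right.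

The drawing therefore demands this much: C4-O9 forms and C8-S6 breaks. C5-C8 rises to a double bond, C4-C5 drops to a single bond, and S6-O9 drops to a single bond.

Distances and energies have to come from the calculation. What follows is electronic energy at B3LYP-D3(BJ)/def2-SVP in the gas phase, with each barrier counted from the minimum at the reactant end of the path, wherever nothing else is named. The bond orders are of Wiberg's kind, in the IAO basis.

What separates C4 from O9, and C8 from S6, at the first point worth checking? Once 1% of the stretch of the path in which the bonds change lies behind, the electronic energy at B3LYP-D3(BJ)/def2-SVP in the gas phase has come to 3.2 kcal/mol above the minimum at the reactant end of the path; C4-O9 measures 2.63 Å (bond order 0.06), C8-S6 measures 1.96 Å (0.74).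

Where does the transition state lie? The transition state comes at 53% of the stretch of the path in which the bonds change.

How high does it stand? The calculation gives a barrier of 11.4 kcal/mol in electronic energy above the minimum at the reactant end of the path at B3LYP-D3(BJ)/def2-SVP in the gas phase. Beside it stands a barrier of 23.8 kcal/mol in electronic energy above the minimum at the reactant end of the path at ωB97M-V/def2-TZVP//B3LYP-D3(BJ)/def2-SVP in the gas phase.

And how far have the bond changes come there? Judged by how far the bond changes have come at the transition state, 45% on average (under 40% early, over 60% late), the transition state is central; the per cent of the stretch says where it lies on the way, which is another measure. Along the path the bonds change in one stage.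

Then what stands between O9 and C4, and between C8 and S6, once the transition state lies behind? Once 73% of the stretch of the path in which the bonds change lies behind, the electronic energy at B3LYP-D3(BJ)/def2-SVP in the gas phase has come to 7.9 kcal/mol above the minimum at the reactant end of the path; C4-O9 measures 1.78 Å (bond order 0.62), C8-S6 measures 2.68 Å (0.16).

At 73% of that stretch the path is not yet at its end: the energy there lies 17.8 kcal/mol above the minimum at the product end of the path. The calculation assigns the step a -9.9 kcal/mol reaction energy in electronic energy between the minima at the two ends of the path at B3LYP-D3(BJ)/def2-SVP in the gas phase. The def2-SVP basis is too small for the bonds of oxidised sulfur. With the geometries unchanged, a better level, ωB97M-V/def2-TZVP, gives this step a reaction energy of -0.3 kcal/mol. In solution an allylic sulfoxide is as a rule more stable than its sulfenate, so that rearrangement usually runs slightly uphill.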